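`[H]/[N:2]=[N:4]\[C:9](N)=[CH:8]\N`

Student: What does an amino group on C9, in place of hydrogen, do to the barrier of this ring closure?

Tutor: Start with the drawn structures. The amino member is `[H]/[N:2]=[N:4]\[C:9](N)=[CH:8]\N` and the hydrogen member is `[H]/[N:2]=[N:4]\[CH:9]=[CH:8]\N`. In both, the chain runs N2, N4, C9, C8, and C8 bears an amino group. The new bond C8-N2 forms between the two ends of that chain, so a ring of four atoms closes, as in `[H]/[N:2]=[N:4]\[C:9](N)=[CH:8]\N>>N[CH:8]1[NH:2][N:4]=[C:9]1N`. The varied group stands on C9. That atom is no end of the new bond, but it is the direct neighbour of C8 and of N4 within the ring.

A forecaster who saw only the structures reasoned that a donor on C9 would stabilise the double bond developing between C9 and N4. It reasoned that this support would be felt in part at the transition state, and that the added electron density should make the reorganisation of the chain easier. The forecaster expected the amino member to have the lower barrier. It expected the gap to be moderate, since the forecaster judged C9 to be a non-reacting atom.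

Before any energy, the convention: what follows is electronic energy at ωB97M-V/def2-TZVP on geometries from B3LYP-D3(BJ)/def2-SVP in the gas phase wherever nothing else is named, with each barrier counted from the minimum at the reactant end of the path. On which member comes first, the blind forecast that the amino member would have the lower barrier holds: the barrier in electronic energy above the minimum at the reactant end of the path at ωB97M-V/def2-TZVP//B3LYP-D3(BJ)/def2-SVP in the gas phase for the hydrogen member, 33.2 kcal/mol, is higher than that for the amino member, 28.9 kcal/mol. As for the size of the gap, the blind forecast of 3.0 kcal/mol for the gap by which the amino member would lie below the other, both barriers taken in electronic energy above the minimum at the reactant end of the path at ωB97M-V/def2-TZVP//B3LYP-D3(BJ)/def2-SVP in the gas phase, came out 1.3 kcal/mol too small, which counts as a hit. In the calculation, the barrier in electronic energy above the minimum at the reactant end of the path at ωB97M-V/def2-TZVP//B3LYP-D3(BJ)/def2-SVP in the gas phase of the amino member lies 4.3 kcal/mol below that of the hydrogen member.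

Now look at the two transition states, beginning with the one bond that forms. A word on the measure: the bond orders are of Wiberg's kind, in the IAO basis, at B3LYP-D3(BJ)/def2-SVP. For its progress, the share of its change in bond order that C8-N2 has made at the transition state of the hydrogen member, 55%, and that at the transition state of the amino member, 51%, are about the same. For its length, C8-N2 at the transition state of the hydrogen member, 2.08 Å, is shorter than that bond at the transition state of the amino member, 2.12 Å. On the place along the path, the transition state is central in both members.

What remains is where the step ends. At the product side, the reaction energy in electronic energy between the minima at the two ends of the path at ωB97M-V/def2-TZVP//B3LYP-D3(BJ)/def2-SVP in the gas phase for the hydrogen member, 3.8 kcal/mol, is higher than that for the amino member, -2.7 kcal/mol.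

Finally, the geometry's own level. There the optimised structures yield a barrier for the amino member of 29.3 kcal/mol in electronic energy above the minimum at the reactant end of the path at B3LYP-D3(BJ)/def2-SVP in the gas phase. The other closure comes to a barrier for the hydrogen member of 34.6 kcal/mol in electronic energy above the minimum at the reactant end of the path at B3LYP-D3(BJ)/def2-SVP in the gas phase.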